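`CN(C)[C:5](=O)[CH:4](C)[C-:1]=[NH2+:6]`

Next to the reacting carbon C1 stands C4, with a methyl group, a hydrogen and a dimethylamide group on it: `CN(C)[C:5](=O)[CH:4](C)[C-:1]=[NH2+:6]>>CN(C)[C:5](=O)/[C:1]([NH2:6])=[CH:4]/C`. In this step a carbon-carbon bond forms, a carbon-carbon bond breaks, a carbon-carbon single bond becomes a double bond and a carbon-nitrogen double bond becomes a single bond; the steps of its class, steps that start from one molecule, taken from a public data set and computed anew, all share this pattern of bonds between the same elements. Of a structure only the changing bonds, and which of them have an atom in common, decide on membership; 9 non-hydrogen atoms is the largest member's size. C5 is the carbonyl carbon of that amide, with its oxygen and its dimethylamino nitrogen, and C4 is also bonded to C1. C1 carries a formal negative charge and no hydrogen, has C4 and N6 as its two neighbours, and is doubly bonded to N6. N6 bears two hydrogens and a formal positive charge. The dimethylamide group changes carbons: C5-C4 breaks and C5-C1 forms. In the same step C1-C4 rises to a double bond and C1-N6 drops to a single bond. At the saddle point C1, C4 and C5 form a ring of three atoms, with N6 outside it. The product is a neutral molecule with a new carbon-carbon double bond: C1 now bears the amide carbon and an amino group, and C4 bears the methyl group and a hydrogen. Both barriers count from the minimum at the reactant end of the path, at B3LYP-D3(BJ)/def2-SVP, with geometries and harmonic frequencies of that level, as an ideal gas at 298.15 K and 1 atm; in this class one molecule passes through the saddle point. To reach a free energy of activation the electronic barrier is corrected for zero-point energy, for thermal enthalpy and, through minus the temperature times its change, for entropy. This step's barrier is 26.5 kcal/mol in electronic energy and 26.4 kcal/mol in free energy: a correction of -0.1 kcal/mol. 114 of this class's steps give a median correction of -1.3 kcal/mol; their middle four fifths span -2.2 kcal/mol to -0.5 kcal/mol; the step told here lies over that range. For a further step of the class: its electronic barrier less 1.3 kcal/mol, margin 0.9 kcal/mol: enough in at least four of five counted steps. Here: 25.2 kcal/mol with the median correction, 26.4 kcal/mol by the calculation: 1.2 kcal/mol apart, outside the margin.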